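Reaction as drawn: `N(C([C@@H]1[N:3](C[C@@]2(C1)C(=O)Nc1ccccc12)CCC[CH2:7][Br:8])=O)C>>O=C1Nc2ccccc2[C@@]12C[N+:3]1([CH2:7]CCC1)[C@@H](C(NC)=O)C2.[Br-:8]`.

The forecaster reasoned that N3 would attack C7 of its own four-carbon chain from the back side and expel bromide. In kind, the step is a displacement of bromide by an amine of the same chain, which closes a ring. In the product the nitrogen bears a formal positive charge and sits in a new five-membered ring, and bromide stands apart as the anion.

To the forecaster, the main difficulty was charge separation: a neutral molecule would have to develop two ions in the gas phase. It reasoned that this would weigh on the barrier and push the transition state late. Only the attraction between the emerging ammonium centre and the departing bromide should offset that cost. The tether should help, since a five-membered closure was expected to lose little entropy. The free energy barrier should therefore sit near the electronic one. Some cost should remain at the transition state, though, because the short chain could not reach a perfectly linear approach. N3 was thought to add a further cost as a tertiary centre next to the ring carbon bearing the amide group. That amide group should also draw off some electron density and slightly lower the nucleophilicity of N3. On the other side, the forecaster judged the lone pair of N3 reasonably basic and C7 an open primary carbon. For the geometry, the forecaster expected C7-Br8 to be stretched well past its normal length and N3-C7 to be fairly advanced.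

Now the calculation. A neural network potential named OrbMol v2 produced both geometries and energies. Values are gas-phase free energy (low modes treated after Grimme, 1 atm and 298 K), counted from the starting minimum. Bond orders are of Wiberg's kind, from GFN2-xTB.

For this ring closure the calculation yields a barrier of 26.2 kcal/mol, and the blind forecast of 23.0 kcal/mol for the barrier lay 3.2 kcal/mol too low. The overall balance of the step is a -9.3 kcal/mol reaction energy from one end of the path to the other, where the products lie together as an ion pair. The path started from one initial conformer.

Next, the bond that breaks. The optimised reactant has C7-Br8 at 1.96 Å at the reactant end. The transition state has C7-Br8 of length 2.49 Å at the saddle, and the forecast of 2.60 Å for C7-Br8 turned out 0.11 Å too long. The same structure gives a bond order of 0.56 for C7-Br8.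

Last, the bond that forms. The product has an N3-C7 distance of 1.52 Å at the product end of the path. The saddle point shows a bond order of 0.32 for N3-C7 at the saddle point. Its computed geometry shows N3-C7 of length 2.03 Å at the saddle point, and the forecast of 2.05 Å for N3-C7 lay 0.02 Å too long. The potential approximates ωB97M-V in def2-TZVPD.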